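Here is the step: `Cc1ccc(C(=O)n2cc(C)n(-c3ccc[c:3]([I:4])c3)c2=S)cc1.[Cu:1]<-1([N:2]2CCCC2=O)<-[n]2c(-c3cccc[n]31)cccc2>>[Cu:1]<-1([N:2]2CCCC2=O)([c:3]2cc(-n3c(cn(C(=O)c4ccc(cc4)C)c3=S)C)ccc2)([I:4])<-[n]2c(-c3cccc[n]31)cccc2`. Start at the methyl group on the far benzene ring and walk inward. That ring carries a carbonyl, and the carbonyl carbon sits on a nitrogen of a five-membered ring. This ring also holds a second nitrogen, a methyl group and a carbon doubly bonded to sulfur. The second nitrogen carries another benzene ring, and on that ring C3 holds I4. Past I4 the walk jumps to the other partner and reaches Cu1. In the starting complex Cu1 holds bipyridine and a deprotonated pyrrolidinone. N2 sits in a five-membered ring, beside a carbonyl carbon. What happens here is the cleavage of an aryl-halogen bond at a neutral copper complex, an oxidative addition. Which atoms change partners? As the drawing has it, Cu1-C3 and Cu1-I4 form, and C3-I4 breaks. In the end drawing, Cu1 holds C3, I4, N2 and both pyridine nitrogens. The neural network potential OrbMol v2 supplied the energies and coordinates.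

Now for what the drawing leaves open. Do the partners begin as separate species? The two drawn molecules lie together as one complex at the start. Does I4 already sit on Cu1 at that stage? At the start the aryl halide lies beside the complex and is not bound to Cu1, so the barrier holds its whole approach. Which spin state was used? All three points were computed with paired spins, as a singlet.

On to the shape. How far apart do C3 and I4 get along the path? In the first minimum C3-I4 is 2.09 Å, at the saddle point 2.40 Å, in the second minimum 3.06 Å. How do the new contacts on the metal develop? At the transition state Cu1-C3 is 2.05 Å, in the second minimum 1.90 Å. At the saddle point Cu1-I4 is 2.55 Å, in the second minimum 2.49 Å. What happens to the angles at Cu1? The angle C3-Cu1-I4 moves from 62° at the transition state to 87° in the second minimum. The angle N2-Cu1-C3 goes from 94° at the saddle to 84° in the second minimum. And what about the contact to the pyrrolidinone nitrogen? At the saddle point Cu1-N2 is 1.97 Å, in the second minimum 1.89 Å.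

Now the energies. OrbMol v2 was fitted to ωB97M-V/def2-TZVPD, and a small network taught at that level on similar steps corrected its electronic energies. What does the climb cost? The measure is gas-phase electronic energy, from the starting minimum, save where noted. The step has an activation barrier of 20.3 kcal/mol in electronic energy. Just one starting conformer and arrangement of the partners was followed. The same transition state carries an activation barrier of 20.1 kcal/mol in free energy (298 K, one atmosphere, low modes treated after Grimme). Thermal terms were taken from the potential without the correction. Where does the step finish? The step ends 14.2 kcal/mol above its start in electronic energy. Zero-point energy is left out of the electronic energies. That leaves 6.1 kcal/mol in electronic energy for the reverse step. This is a single step of the cycle, from a complex treated as already formed. One last entry for my notes: in free energy at 298 K, end minus start is 13.2 kcal/mol. At the end of this step one nitrogen of the chelating ligand is held only loosely by copper.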